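`CC(C)/[CH:2]=[S+:3]/[O-:7].C/[CH:9]=[CH:5]\c1ccoc1`

When we swap the group on C5 of this alkene, what at the transition state goes with the barrier? Let us put the 3-furyl member on the board: `CC(C)/[CH:2]=[S+:3]/[O-:7].C/[CH:9]=[CH:5]\c1ccoc1>>CC(C)[C@@H:2]1[S:3][O:7][C@@H:9](C)[C@H:5]1c1ccoc1`. The dipole `CC(C)/[CH:2]=[S+:3]/[O-:7]` brings C2, S3 and O7, with S3 as its middle atom, and the alkene `C/[CH:9]=[CH:5]\c1ccoc1` brings C5 and C9, with a methyl group on C9 and the 3-furyl group on C5. Two bonds form, C2-C5 and O7-C9, and the atoms C2, S3, O7, C9 and C5 close a ring of five atoms. C2-S3 drops to a single bond and C5-C9 drops to a single bond. For the methoxy member we keep the same dipole and take the alkene `C/[CH:9]=[CH:5]\OC`, which has a methoxy group on C5; its reaction is `CC(C)/[CH:2]=[S+:3]/[O-:7].CO/[CH:5]=[CH:9]\C>>CO[C@@H:5]1[C@@H:2](C(C)C)[S:3][O:7][C@@H:9]1C`. That is the whole change. It sits directly on C5, an atom that gains a bond. Both members have the exo shape at the transition state. What does the swap do to the barrier?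

For the energies, the level is ωB97M-V/def2-TZVP//B3LYP-D3(BJ)/def2-SVP in the gas phase, the energies are given in electronic energy and a barrier is counted from the separated molecules, unless something else is named. For the swap, from the methoxy member to the 3-furyl member the barrier in electronic energy above the separated molecules at ωB97M-V/def2-TZVP//B3LYP-D3(BJ)/def2-SVP in the gas phase goes down by 3.7 kcal/mol, from 22.1 kcal/mol to 18.4 kcal/mol. We set a second pair of barriers beside that one: the barrier in electronic energy above the separated molecules at B3LYP-D3(BJ)/def2-SVP in the gas phase for the 3-furyl member, 7.2 kcal/mol, is lower than that for the methoxy member, 11.2 kcal/mol.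

Now we go to the two transition states. Charges are IAO charges and bond orders are Wiberg bond orders in the IAO basis, at B3LYP-D3(BJ)/def2-SVP. The transition state is early in both members. How do C2-C5 and O7-C9 stand against each other, how evenly do the bonds change, and what charge sits on the two alkene carbons? We start at the atom that carries the group, with C2-C5, and then take O7-C9: in the calculation, C2-C5 and O7-C9 are about equally far along at the transition state of the 3-furyl member. For evenness across the pair, the synchronicity at the transition state of the methoxy member, 0.90, is smaller than that at the transition state of the 3-furyl member, 1.00. Turning to the progress of the forming bonds and to the two ends of the dipole, the two members are about the same in the mean share of their change in bond order that the two forming bonds have made, the charge on C2 and the charge on O7, all at the transition state. Where the step ends, at the closed ring, the reaction energy in electronic energy between the separate, relaxed molecules of the two sides at ωB97M-V/def2-TZVP//B3LYP-D3(BJ)/def2-SVP in the gas phase for the methoxy member, -34.7 kcal/mol, is higher than that for the 3-furyl member, -36.7 kcal/mol.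

At the atom that carries the group, the charge on C5 at the transition state of the methoxy member, 0.02 e, is more positive than that at the transition state of the 3-furyl member, -0.18 e. At the carbon with the methyl group, the charge on C9 at the transition state of the methoxy member, -0.06 e, is more negative than that at the transition state of the 3-furyl member, -0.01 e. Does the charge on C9 go along with the barrier here? In this pair the lower barrier in electronic energy above the separated molecules at ωB97M-V/def2-TZVP//B3LYP-D3(BJ)/def2-SVP in the gas phase goes with the less negative charge on C9 at the transition state.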